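What could the forecaster see, and what was hidden? It saw the two drawn molecules, the product, the bonds that change and the method; it saw no energy, no length, no bond order. The structures themselves are quickly read: partner A is `[O-:9][N+:6]#[C:5]Br`, which bears C5, N6 and O9, and partner B is `O=C1CC[CH:1]=[C:8]1Br`, which bears C1 and C8. Partner A is a linear chain of three reacting atoms with a bromine on its carbon end, a formal positive charge on N6 and a formal negative charge on O9. Partner B is a ring of five carbons with a ketone group; C8 sits next to the carbonyl carbon and bears a bromine, and C1 bears a hydrogen. In the product C5-C8 forms and O9-C1 forms, so a second ring is fused onto the carbocycle, and C8 ends up with four substituents other than hydrogen.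

From this the forecaster reasoned toward a transition state. It mistook C5 for the nucleophilic end of partner A, which in a nitrile oxide is the oxygen, and it thought that C1 was the electrophilic carbon of partner B. On that mistaken view of C5, the forecaster judged the drawn orientation to be electronically mismatched, because C5 goes to C8 and the oxygen goes to C1. It reasoned that the approach to C8 would be encumbered by the bromine and the neighbouring carbonyl group. O9 was therefore expected to reach C1 more readily, so that the carbon-oxygen distance should be the shorter of the two at the saddle point. For the barrier, the forecaster assumed a reactive pair with an easy electronic climb. It expected the free-energy price of bringing two molecules into one to come on top, and it expected the orientation and the bromine at C8 to add to that. With both new bonds pictured as still long and partner A only partly bent, the forecaster concluded that the transition state would lie early.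

What has to be known to test this? The geometry at the saddle point comes before anything else. There the reacting atoms form a ring of five atoms, and the optimised structure has C5-C8 at 2.26 Å at the transition state. On this carbon-carbon distance, the forecast of 2.30 Å for C5-C8 came out 0.04 Å too long, which counts as a hit. The other contact to ask about is the one from oxygen: the same structure shows O9-C1 at 2.22 Å. The forecast of 2.15 Å for O9-C1 came out 0.07 Å too short, which counts as a hit. For scale, the path ends with C5-C8 at 1.51 Å at the product end of the path and O9-C1 at 1.46 Å.

Lengths of different kinds of bond are awkward to set side by side, and bond orders are the next thing to ask for. A word on definitions: charges are IAO charges and bond orders are Wiberg bond orders in the IAO basis, at B3LYP-D3(BJ)/def2-SVP. In these terms, the bond order of C5-C8 at the transition state, 0.25, and that of O9-C1, 0.26, are about the same. Counted as a share of the whole change, C5-C8 has made 26% of its change in bond order at the transition state, and O9-C1 has made 28% of its change in bond order. What of the multiple bonds drawn in the two partners? The saddle point has C8-C1 with a bond order of 1.51 and C5-N6 with a bond order of 2.07. Does charge pass from one molecule to the other? The calculation finds a net charge of -0.01 e on partner A at the transition state and a net charge of 0.01 e on partner B at the transition state.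

How far along does all this place the saddle point? On average the two forming bonds stand at 27% of their change in bond order at the transition state. As to its position on the path, the blind forecast that the transition state would be early holds: the transition state is early.

That leaves the energies, and they need a convention: the level is ωB97M-V/def2-TZVP//B3LYP-D3(BJ)/def2-SVP in the gas phase and the energies are given in free energy (harmonic, 1 atm), unless something else is named; a barrier is counted from the separated molecules. Where does the reaction end? The two sides are separated by a reaction energy in free energy (harmonic, 1 atm) between the separate, relaxed molecules of the two sides at ωB97M-V/def2-TZVP//B3LYP-D3(BJ)/def2-SVP in the gas phase that comes to -34.4 kcal/mol. And how high is the climb? The computed answer is a 23.0 kcal/mol barrier in free energy (harmonic, 1 atm) above the separated molecules at ωB97M-V/def2-TZVP//B3LYP-D3(BJ)/def2-SVP in the gas phase. Regarding that height, the blind forecast of 25.0 kcal/mol for the barrier in free energy (harmonic, 1 atm) above the separated molecules at ωB97M-V/def2-TZVP//B3LYP-D3(BJ)/def2-SVP in the gas phase came out 2.0 kcal/mol too high, which counts as a hit.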